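How high is the barrier for turning the naphthalene against the pyrimidine in this molecule? Begin with the drawing: `c1cc2[c:7]([cH:2]ccc2)[c:8]([cH:3]1)-[c:1]1[n:6]c(nc2[C@@H](CC[CH2:9][c:5]21)C)N`. The pyrimidine ring carries an amino group on the carbon between its two nitrogens, and one of those nitrogens is N6. C5 and the neighbouring ring carbon are shared with a saturated six-membered ring. That ring holds a methyl group on the carbon bonded to the pyrimidine on the far side, and a methylene bearing H9 bonded to C5. C8 of the naphthalene is bonded to C1 of the pyrimidine. Behind energies and geometries stands OrbMol v2, a neural network potential. The bond that turns is C1-C8. No bond forms or breaks: this is the passage of two linked aromatic rings through a common plane. Of the four atoms beside the axis, C7 belongs to a fused ring, C3 bears a hydrogen, C5 belongs to a fused ring and N6 is bare. Going through the plane brings C5 past C3 and N6 past C7. A second flat form, C5 beside C7, was left out.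

Working from the drawing alone, the forecaster saw one easy and one difficult flank on each side of the bond. N6 offered only a lone pair, while the methylene at C5 held H9 rigidly in the saturated ring, unable to bend away. The forecaster judged the peri hydrogen H2 meeting N6 to be a mild contact, perhaps slightly attractive, and H3 meeting the methylene to be the real clash, akin to an ortho methyl passing a hydrogen in a twisted biaryl. Splayed angles, slight puckering and regained conjugation at planarity were taken to relieve part of that cost, and the remote methyl and amino groups were set aside. The forecaster therefore settled on a moderate barrier, well under that of a biaryl with hydrogens on both flanks plus a peri contact. For the starting form it pictured a strong twist, short of perpendicular, with the open nitrogen flank and conjugation pulling slightly toward the plane.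

Now to the answer. Barriers count from the starting form, as gas-phase electronic energy. The calculation shows a 15.4 kcal/mol barrier. The path was traced from one starting conformer. Set that figure beside the forecast. On the barrier the forecaster offered 7.5 kcal/mol, which is 7.9 kcal/mol too low. Next come the two ends of the path. The end minus the start comes to 0.5 kcal/mol, and the two count as level. Turn now to its shape. The twist of one ring against the other reads 4° in the transition structure, against about 70° before the turn and about 75° after the turn. The guess for the twist at the start, 65°, lay about 5° too narrow. The two contacts from the forecast can be read off the geometry. Where C5 passes C3, H9···H3 closes to 1.84 Å at the saddle point. Where N6 passes C7, the nearest approach is N6···H2 at 2.06 Å. The framework gives the last readings. The angle C5-C1-C8 moves from 121° through 127° in the transition structure to 120°. Before the turn C1-C8 is 1.49 Å, at the saddle point 1.51 Å, after the turn 1.49 Å. The dihedral angle C5-C1-C8-C7 measures 176° in the transition structure. One note on the numbers themselves finishes the answer. The potential was fitted to ωB97M-V in def2-TZVPD.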